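Question: for the ring-forming addition `CC(=O)[N-:9][N+:2](C)=[CH2:8].O=[N+]([O-])[CH:1]=[CH2:6]>>CC(=O)[N:9]1[N:2](C)[CH2:8][CH2:6][C@H:1]1[N+](=O)[O-]`, how high is the barrier, how long are the two forming bonds at the saddle point, and where on the path does that saddle point lie?

The forecaster could see the drawn structures, the list of bonds that change, the level and the medium; it could see no energy, no distance and no bond order from the calculation. What the drawings show is quickly said. Partner A is `[CH2:8]=[N+:2](C)[N-:9]C(C)=O`, which bears N2, C8 and N9, and partner B is `[CH2:6]=[CH:1][N+](=O)[O-]`, which bears C1 and C6. In partner A the positively charged N2 carries a methyl group and the methylene carbon C8, and the negatively charged N9 carries the acetyl group. In partner B the nitro group stands on C1, and C6 is the methylene end of the double bond. C8-C6 forms and N9-C1 forms, so a five-membered ring closes, with the nitro group on the carbon next to the acylated nitrogen.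

From these structures the forecaster reasoned that the acetyl group would spread the negative charge of N9 into its carbonyl and should temper that nitrogen as a nucleophile. It reasoned that the nitro group should make C6 the electrophilic site of the alkene. The forecaster thought that C8 attacking C6 would be the natural pairing, so that this bond should be the more advanced one at the saddle point. The nitrogen-carbon bond was expected to trail and to be still long there. For the energy, the forecaster argued that an alkene made so hungry for electrons should meet a willing dipole, and that the climb from the complex should therefore stay within easy reach. With neither bond expected to be complete, the forecaster judged that the saddle point should lie early.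

Now the calculation, beginning with the geometry of the exo transition state. For the carbon-carbon bond the optimised structure has a C8-C6 distance of 2.14 Å at the transition state, against a C8-C6 distance of 1.54 Å at the product end of the path. The blind forecast of 2.12 Å for C8-C6 at the transition state came out 0.02 Å too short, which counts as a hit. The other new bond comes with an N9-C1 distance of 2.40 Å, and the ring ends with an N9-C1 distance of 1.42 Å at the product end of the path. As to this second distance, the blind forecast of 2.50 Å for N9-C1 at the transition state came out 0.10 Å too long, which counts as a hit.

How far have the bonds come? A word on definitions is needed here: bond orders are Wiberg bond orders in the IAO basis and charges are IAO charges, at B3LYP-D3(BJ)/def2-SVP. By that count C8-C6 stands at 36% of its change in bond order at the transition state, and N9-C1 stands at 17% of its change in bond order. Over both bonds, the two forming bonds have made 27% of their change in bond order on average. Regarding the place of the saddle point on the path: the blind forecast that the transition state would be early holds: the transition state is early.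

What remains is the energy, and its convention comes with it: what follows is electronic energy at PBE0-D3(BJ)/def2-TZVP on geometries from B3LYP-D3(BJ)/def2-SVP in the gas phase wherever nothing else is named, with each barrier counted from the complex of the two partners. The ring closure is found with a reaction energy in electronic energy between the minima at the two ends of the path at PBE0-D3(BJ)/def2-TZVP//B3LYP-D3(BJ)/def2-SVP in the gas phase that comes to -46.6 kcal/mol. The climb from the complex comes out as a barrier of 4.1 kcal/mol in electronic energy above the complex of the two partners at PBE0-D3(BJ)/def2-TZVP//B3LYP-D3(BJ)/def2-SVP in the gas phase. On the height of that climb, the blind forecast of 12.0 kcal/mol for the barrier in electronic energy above the complex of the two partners at PBE0-D3(BJ)/def2-TZVP//B3LYP-D3(BJ)/def2-SVP in the gas phase came out 7.9 kcal/mol too high.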